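`O=[C:10]1[C@H:9]2[CH:3]=[CH:4][C@@:8](c3ccccc3)([O:2]1)[CH:6]=[C:7]2CO`

The bonds that have to break are C9-C10 and C8-O2 in `O=[C:10]1[C@H:9]2[CH:3]=[CH:4][C@@:8](c3ccccc3)([O:2]1)[CH:6]=[C:7]2CO>>O=[C:10]=[O:2].OC[c:7]1[cH:9][cH:3][cH:4][c:8](-c2ccccc2)[cH:6]1`. As drawn, from left to right, this step is a retro-Diels-Alder loss of carbon dioxide from the bicyclic adduct of a 2-pyrone and an alkyne. No bond has to form between atoms that were apart in the reactant. The reactant is a bridged lactone whose bridgeheads are C8 and C9, and three bridges of two atoms each join them. One bridge is the lactone unit C10-O2, where C10 also carries the carbonyl oxygen. The second is the alkene unit C3-C4, and the third is the alkene unit C7-C6, with C7 bearing a hydroxymethyl group. C8 carries no hydrogen: its four bonds go to the phenyl group, O2, C4 and C6. C9 has one hydrogen, and its other bonds go to C10, C3 and C7. Both bridgeheads are stereocentres as drawn. The two bonds that break are a carbon-carbon bond at C9 and a carbon-oxygen bond at C8, and these are the two links that hold the lactone unit in the bicycle. Released from both bridgeheads, C10 and O2 form carbon dioxide, and O2-C10 rises to a double bond. The six carbons C9, C3, C4, C8, C6 and C7 make up the new benzene ring. C9-C3, C9-C7, C4-C8 and C8-C6 gain double-bond character, while the drawn double bonds C3-C4 and C7-C6 become bonds of that ring. In this ring C8 bears the phenyl group and C7 the hydroxymethyl group, with C6 between them, and the product has no stereocentre. One level throughout, B3LYP-D3(BJ)/def2-SVP, gas phase, geometries and harmonic frequencies included; in this class one molecule passes through the saddle point; each barrier is taken from the reactant at its lowest located minimum. Zero-point energy is what a molecule's vibrations keep at absolute zero; a barrier takes in its change from starting point to saddle point. A correction of -1.0 kcal/mol leads from this step's barrier of 10.2 kcal/mol in electronic energy to 9.2 kcal/mol with zero-point energy. Over 356 counted steps of the class: a median correction of -1.7 kcal/mol, -1.9 kcal/mol to -1.5 kcal/mol for four in five; this step's correction lies over that range. Taking 1.7 kcal/mol off the electronic barrier of each of these steps gave the one with zero-point energy to within 0.2 kcal/mol in at least four cases in five: the margin to keep. Here: 10.2 kcal/mol less 1.7 kcal/mol leaves 8.5 kcal/mol, against 9.2 kcal/mol computed: 0.7 kcal/mol apart, outside the margin.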